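I begin with what the forecaster could see: two structures, the bonds that change, the level, the medium and the question. It could see no number from the calculation. I lay the step out in the same way: `COC(=O)[C:8]1=[CH:1][CH:6]=[CH:5]C1.c1coc([CH:4]=[O:3])n1>>COC(=O)[C@@:8]12C[C@@H:5]([CH:6]=[CH:1]1)[O:3][C@H:4]2c1ncco1`. The step drawn here, read from left to right, is a hetero-Diels-Alder reaction of a diene with a heterodienophile. Partner A is `COC(=O)[C:8]1=[CH:1][CH:6]=[CH:5]C1`, which bears C1, C5, C6 and C8, and partner B is `[O:3]=[CH:4]c1ncco1`, which bears O3 and C4.

I read the drawing. Partner A is a five-membered ring with double bonds at C8-C1 and C6-C5. C8 carries the ester group. Partner B has its carbonyl at C4-O3, and C4 carries a five-membered ring with nitrogen and oxygen in it. Two bonds form: C8-C4 and C5-O3. C1-C6 rises to a double bond. C8-C1 drops to a single bond. C6-C5 drops to a single bond. C4-O3 drops to a single bond. The product is bicyclic. O3 bridges C4 and C5. C8 ends with four carbon neighbours: the ester carbon, C1, C4 and the ring methylene.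

That much is drawing. Now the lengths. The forecaster expected C4 to be the more electrophilic end of partner B. The forecaster reasoned that the ester group on C8 would make that terminus less nucleophilic. It mistook C5 for the richer terminus, bonding to the less electrophilic end, though the conjugated ester in fact makes C5 the electron-poor terminus of the diene. On that premise, these opposing effects should bring the two forming bonds close in length. It expected C5-O3 to be the shorter of the pair.

Then the barrier. The forecaster reasoned that the ring on C4 would pull electron density from the aldehyde and lower the barrier. It expected the ester on partner A to raise the barrier somewhat. It thought the fixed diene of the ring would keep the cost low. The forecaster judged the height from these three effects. It pictured a central transition state midway between reactants and adduct.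

I turn to the calculation, and I take the energies to begin with. Unless the sentence names something else, read every energy as electronic energy with zero-point energy at ωB97M-V/def2-TZVP on geometries from B3LYP-D3(BJ)/def2-SVP in the gas phase and every barrier as measured from the separated molecules. What does the climb cost each partner, and what comes back? The 25.9 kcal/mol of electronic energy to distort partner A, the 11.6 kcal/mol of electronic energy to distort partner B and the electronic interaction energy of -24.0 kcal/mol between them add up to the barrier of 13.5 kcal/mol in electronic energy above the separated molecules at B3LYP-D3(BJ)/def2-SVP in the gas phase. I also want the whole step from end to end. It comes to a reaction energy of -5.4 kcal/mol at ωB97M-V/def2-TZVP//B3LYP-D3(BJ)/def2-SVP in the gas phase, in electronic energy with zero-point energy, between the separate, relaxed molecules of the two sides. Now the height itself. One set of structures, the saddle point and the minima on both sides as optimised at B3LYP-D3(BJ)/def2-SVP, gives a barrier in electronic energy with zero-point energy above the separated molecules in the gas phase of 15.4 kcal/mol at B3LYP-D3(BJ)/def2-SVP, 20.7 kcal/mol at B3LYP-D3(BJ)/def2-TZVP, 17.8 kcal/mol at M06-2X/6-311+G(d,p), 22.7 kcal/mol at ωB97X-D/def2-TZVP and 18.7 kcal/mol at ωB97M-V/def2-TZVP. The blind forecast of 22.0 kcal/mol for the barrier in electronic energy with zero-point energy above the separated molecules at ωB97M-V/def2-TZVP//B3LYP-D3(BJ)/def2-SVP in the gas phase was 3.3 kcal/mol too high.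

Next I look at the saddle point. For the bond between the two carbons, the optimised structure has C8-C4 at 2.13 Å at the transition state. The forecast of 2.22 Å for C8-C4 was 0.09 Å too long, which counts as a hit. On the oxygen side I read C5-O3 at 1.83 Å. The forecast of 2.10 Å for C5-O3 was 0.27 Å too long.

Lengths are one measure, and bond orders are another. Bond orders are Wiberg bond orders in the IAO basis and charges are IAO charges, at B3LYP-D3(BJ)/def2-SVP. The bond order of C8-C4 at the transition state, 0.40, is smaller than that of C5-O3, 0.49. Then the bonds that change their order in the drawing. Inside partner A I find C1-C6 with a bond order of 1.54 at the transition state, C8-C1 with a bond order of 1.28 and C6-C5 with a bond order of 1.27. On the carbonyl of partner B stands C4-O3 with a bond order of 1.34.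

Which way does charge go? I check the orbitals. The gap from the HOMO of partner A to the LUMO of partner B at B3LYP-D3(BJ)/def2-SVP, 4.1 eV, is smaller than the gap from the HOMO of partner B to the LUMO of partner A at B3LYP-D3(BJ)/def2-SVP, 5.9 eV. Partner A has given up 0.22 e of charge at the transition state, and partner B has taken up 0.22 e of charge at the transition state.

How far have the new bonds come? C8-C4 has covered 46% of the way to its product bond order at the transition state, and C5-O3 has covered 55% of the way to its product bond order. On average the two forming bonds stand at 50% of their change in bond order. The pair has a synchronicity of 0.91 at the transition state. The path runs in one stage. Where does the saddle point sit between the two ends? The blind forecast that the transition state would be central holds: the transition state is central.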